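The reaction as drawn, `C=C/[CH:5]=[N+:3](/C)[O-:4].FC(F)(F)[C:6]1=[CH:7]CCC1>>C=C[C@@H:5]1[N:3](C)[O:4][C@H:7]2CCC[C@@:6]12C(F)(F)F`, places a vinyl group and one hydrogen on C5, a methyl group and a formal positive charge on N3, and a formal negative charge on O4. In the other reactant, C6 carries the trifluoromethyl group and C7 carries one hydrogen, and each of these two carbons is also bonded to a methylene group of the ring. Reading across the arrow, C5-C6 forms and O4-C7 forms, while C5-N3 drops to a single bond and C6-C7 drops to a single bond. As drawn, from left to right, this step is a 1,3-dipolar cycloaddition of a nitrone to an alkene. The ring that holds the reacting double bond sits under the dipole's middle atom, and the group on that ring's reacting carbon points away from that atom.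

What remains open concerns numbers. How high does the saddle point of this step lie? From which starting point is that height counted, and how far does the figure move when the energy is evaluated differently on the same geometries?

Here the level is ωB97M-V/def2-TZVP//B3LYP-D3(BJ)/def2-SVP in the gas phase, energies are told in electronic energy and a barrier is measured from the separated molecules, save where something else is named. The calculation assigns this saddle point, in which the reacting atoms form a ring of five atoms, a 19.8 kcal/mol barrier at ωB97M-V/def2-TZVP//B3LYP-D3(BJ)/def2-SVP in the gas phase, in electronic energy, above the separated molecules.

Two molecules offer a second starting point: the complex they form. Counted from there, the same saddle point carries a 26.8 kcal/mol barrier at ωB97M-V/def2-TZVP//B3LYP-D3(BJ)/def2-SVP in the gas phase, in electronic energy, above the complex of the two partners. How far apart do the two starting points lie at the level of the geometries? Counted from the complex of the two partners the barrier in electronic energy at B3LYP-D3(BJ)/def2-SVP in the gas phase is 10.1 kcal/mol higher than counted from the separated molecules. One caution: in a basis of this size each partner borrows the other's basis functions once the two are close, which lowers the complex and the transition state by a few kcal/mol against the separated molecules (basis-set superposition).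

The next question leaves the structures fixed and changes only the method of evaluating them. Level after level on the same structures (the saddle point and the minima on both sides, from B3LYP-D3(BJ)/def2-SVP), the barrier in electronic energy above the separated molecules in the gas phase reads 14.3 kcal/mol at B3LYP-D3(BJ)/def2-SVP, 18.1 kcal/mol at M06-2X/6-311+G(d,p), 20.2 kcal/mol at ωB97X-D/6-311+G(d,p), 23.2 kcal/mol at ωB97X-D/def2-TZVP and 19.8 kcal/mol at ωB97M-V/def2-TZVP. Each shift can also be stated against the level of the geometries. For the first of the re-evaluations, with B3LYP-D3(BJ)/def2-SVP as the reference, M06-2X/6-311+G(d,p)//B3LYP-D3(BJ)/def2-SVP gives a barrier, counted from the separated molecules, that is 3.8 kcal/mol higher, in electronic energy in the gas phase. For the second, with B3LYP-D3(BJ)/def2-SVP as the reference, ωB97X-D/6-311+G(d,p)//B3LYP-D3(BJ)/def2-SVP gives a barrier, counted from the separated molecules, that is 5.9 kcal/mol higher, in electronic energy in the gas phase. For the third, with B3LYP-D3(BJ)/def2-SVP as the reference, ωB97X-D/def2-TZVP//B3LYP-D3(BJ)/def2-SVP gives a barrier, counted from the separated molecules, that is 8.9 kcal/mol higher, in electronic energy in the gas phase.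

Where does the step lead? The path ends with a reaction energy of -17.4 kcal/mol at B3LYP-D3(BJ)/def2-SVP in the gas phase, in electronic energy, between the minima at the two ends of the path. The same minima carry a reaction energy of -26.9 kcal/mol at ωB97M-V/def2-TZVP//B3LYP-D3(BJ)/def2-SVP in the gas phase, in electronic energy, between the minima at the two ends of the path.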